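`F[C@@H:11]1[CH2:7][C@H:4]2[CH:2]=[CH:5][C@@H:1]1[CH:9]=[CH:8]2`

C4-C7 and C1-C11 are the two bonds to break in `F[C@@H:11]1[CH2:7][C@H:4]2[CH:2]=[CH:5][C@@H:1]1[CH:9]=[CH:8]2>>F[CH:11]=[CH2:7].[cH:4]1[cH:2][cH:5][cH:1][cH:9][cH:8]1`. The step drawn here, read from left to right, is a retro-Diels-Alder loss of an alkene from a bicyclooctadiene to an arene. Left side, one molecule: a bicyclic diene with C1 and C4 as bridgeheads, linked by three two-carbon bridges, C2-C5, C9-C8 and C11-C7. C2-C5 and C9-C8 are drawn double, C11-C7 single. Reacting atoms, for later: fluorine and one hydrogen on C11, two hydrogens on C7, one hydrogen each on C1 and C4. Right side, two molecules: fluoroethene, made of C11 and C7, and benzene, made of C4, C2, C5, C1, C9 and C8. Worth noting: no bond joins a new pair of atoms. C11-C7 rises to a double bond. C4-C2, C4-C8, C5-C1 and C1-C9 gain double-bond character in the benzene ring, where C2-C5 and C9-C8 also stand. The comparison is of electronic energies in the gas phase; by reaction energy is meant the difference between the separate, relaxed molecules of the two sides; the geometries come from B3LYP-D3(BJ)/def2-SVP and stay the same at both levels. The reaction energy of this step is -3.4 kcal/mol at B3LYP-D3(BJ)/def2-SVP, 1.3 kcal/mol at ωB97M-V/def2-TZVP: a shift of +4.7 kcal/mol; the reaction energy's sign turns between the two levels. For this class (149 counted steps), shifts run from +2.4 kcal/mol to +5.3 kcal/mol in eight cases of ten, with a median of +3.6 kcal/mol; this step, one of those counted, lies inside that span. On a further step of the class, the reaction energy at ωB97M-V/def2-TZVP is estimated as the one at B3LYP-D3(BJ)/def2-SVP plus 3.6 kcal/mol, give or take 1.7 kcal/mol (how far that span reaches from its median); the margin is on the shift between the two levels alone, not on how accurate either level is. Worked on this step, -3.4 kcal/mol plus 3.6 kcal/mol makes 0.2 kcal/mol, against 1.3 kcal/mol at ωB97M-V/def2-TZVP; the two values lie 1.1 kcal/mol apart, inside the margin.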